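A: Read the groups off the drawing first. In `C/[N:9]=[C:7](N)/[C:3](C)=[C:8](\C)N>>C[N:9]1[C:7](N)=[C:3](C)[C:8]1(C)N` N9 carries a methyl group, C7 carries an amino group, C3 carries a methyl group, and C8 carries both a methyl group and an amino group.

B: So the chain runs N9, C7, C3, C8, with a double bond at each end of it. The two amino groups sit on C7 and C8, and C3 stands between those two carbons. Which bonds have to change?

A: C8-N9 forms, and that is the one new bond. C3-C8 drops to a single bond, C7-C3 rises to a double bond, and C7-N9 drops to a single bond. No bond breaks, and all five substituents stay on the atoms that carry them in the drawing.

B: And what does the drawn product look like?

A: In the drawn product N9, C7, C3 and C8 make a four-membered ring. C8 has four single bonds there: to N9, to C3, to its methyl group and to its amino group.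

B: What would one expect from the structures alone, with no calculation at hand?

A: The forecaster reasoned that a four-electron ring closure like this one would be hard. It expected the conjugated chain to twist strongly on the way. The forecaster pictured the two ends of the chain rotating out of its plane in a conrotatory sense. It expected the two amino groups to ease that twisted structure somewhat and the barrier to stay high all the same.

B: And where would the transition state sit on the path?

A: The forecaster judged that the closure would run uphill to a four-membered ring, so the transition state should look like the product and come late. It expected the C8-N9 distance to be short by then and both atoms to be pyramidal.

B: How many stages would the forecaster allow?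

A: The forecaster reasoned that one forming bond and a single twist should give a smooth path in one stage.

B: Then let us walk along the path. What are the energies and bond orders counted against?

A: Barriers are counted from the minimum at the reactant end of the path; unless something else is named they are given in electronic energy, in the gas phase, at B3LYP-D3(BJ)/def2-SVP. By bond order is meant the Wiberg bond order in the IAO basis.

B: The atoms to watch are N9 and C8. What does that contact look like on the way up?

A: 49% into the stretch of the path in which the bonds change, the electronic energy at B3LYP-D3(BJ)/def2-SVP in the gas phase stands at 32.4 kcal/mol above the minimum at the reactant end of the path; C8-N9 is 2.15 Å long (bond order 0.33).

B: How high is the summit?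

A: The calculation finds a 32.9 kcal/mol barrier in electronic energy above the minimum at the reactant end of the path at B3LYP-D3(BJ)/def2-SVP in the gas phase. Beside it stands a 33.9 kcal/mol barrier in electronic energy above the minimum at the reactant end of the path at ωB97M-V/def2-TZVP//B3LYP-D3(BJ)/def2-SVP in the gas phase. On the height, the blind forecast of 37.0 kcal/mol for the barrier in electronic energy above the minimum at the reactant end of the path at B3LYP-D3(BJ)/def2-SVP in the gas phase lies 4.1 kcal/mol over the calculated value.

B: Where along the stretch does that summit lie?

A: The transition state lies at 58% of the stretch of the path in which the bonds change. C8-N9 reaches half of its change at 61% of that stretch. The blind forecast that the transition state would be late does not hold: judged by how far the bond changes have come, the transition state is central.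

B: Now go on to the far side of the summit. What has become of the contact between N9 and C8 near the close of that stretch?

A: 99% into the stretch of the path in which the bonds change, the electronic energy at B3LYP-D3(BJ)/def2-SVP in the gas phase stands at 23.3 kcal/mol above the minimum at the reactant end of the path; C8-N9 is 1.60 Å long (bond order 0.83).

B: And from there?

A: At 99% of that stretch the path is not yet at its end: the energy there lies 3.3 kcal/mol above the minimum at the product end of the path. The step has a 20.0 kcal/mol reaction energy in electronic energy between the minima at the two ends of the path at B3LYP-D3(BJ)/def2-SVP in the gas phase.

B: What shape does the whole path have?

A: The blind forecast that the path would run in one stage holds: the path has a single stage.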